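What changes, atom by atom, between the two sides of this step, and what does that tell me about a further step of its class?

Start from the drawing and the groups at the reacting atoms: `C/[N:8]=[N+:7](\C)[N-:3]C(=O)C(F)(F)F.[CH:1]#[CH:6]>>C[N:8]1[N:7](C)[N:3](C(=O)C(F)(F)F)[CH:6]=[CH:1]1`. As drawn, from left to right, this step is a 1,3-dipolar cycloaddition of an azimine to an alkyne. On the left stands `C/[N:8]=[N+:7](\C)[N-:3]C(=O)C(F)(F)F`, an open chain of three nitrogens in the order N8, N7, N3. The end atom N8 carries a methyl group and is double-bonded to N7, the middle atom, which carries another methyl group and a formal positive charge. The other end atom, N3, carries a formal negative charge and an acyl group whose carbonyl carbon bears a trifluoromethyl group. Its partner `[CH:1]#[CH:6]` is the bare alkyne: C1 and C6 each carry one hydrogen and share a triple bond. The right side is one molecule, `C[N:8]1[CH:1]=[CH:6][N:3](C(=O)C(F)(F)F)[N:7]1C`, a five-membered ring of N8, N7, N3, C6 and C1 with no formal charges. Two bonds form, N8-C1 and N3-C6. Of the bonds drawn on the left, none is lost outright. N8-N7 drops to a single bond. C1-C6 is a double bond in the ring. Each ring nitrogen has three single bonds.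

Both levels are run on one set of geometries, from B3LYP-D3(BJ)/def2-SVP; the comparison is of electronic energies in the gas phase; by reaction energy is meant the difference between the separate, relaxed molecules of the two sides. This step's reaction energy is -58.8 kcal/mol at B3LYP/def2-SVP and -64.6 kcal/mol at B3LYP-D3(BJ)/def2-SVP, a shift of -5.8 kcal/mol. Among the 413 steps counted for this class, the median shift is -8.1 kcal/mol and eight of ten fall between -9.8 kcal/mol and -6.8 kcal/mol; this step is among those counted and lies over that span. On a further step of the class, take 8.1 kcal/mol off its reaction energy at B3LYP/def2-SVP to estimate the one at B3LYP-D3(BJ)/def2-SVP; 1.7 kcal/mol is the margin (how far that span reaches from its median); the margin is on the shift between the two levels alone, not on how accurate either level is. Applied to this step, the rule turns -58.8 kcal/mol into -66.9 kcal/mol (less 8.1 kcal/mol); the value computed at B3LYP-D3(BJ)/def2-SVP is -64.6 kcal/mol, a gap of 2.3 kcal/mol, outside the margin. On the same geometries the more reliable ωB97M-V/def2-TZVP gives this step a reaction energy of -61.0 kcal/mol.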